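In `N#Cc1cccc(-c2cc[c:9]([N+:4]#[C-:7])cc2)c1>>N#Cc1cccc(-c2cc[c:9]([C:7]#[N:4])cc2)c1`, C9-C7 has to be made and C9-N4 has to be broken. The step drawn here, read from left to right, is a rearrangement of an isocyanide to a nitrile.

The molecule on the left is built from two benzene rings joined by a single carbon-carbon bond. One ring carries the reacting group and the other carries a cyano group, which stands meta to the bond between the rings. The reacting group stands para to that bond, on the ring carbon labelled C9. C9 bears no hydrogen, and its two ring neighbours are carbons that each bear one. Attached to C9 is N4, which has two neighbours, C9 and C7, and carries a formal positive charge. C7 is the terminal atom of the group: its sole neighbour is N4, to which it is joined by a triple bond, and it carries a formal negative charge. The two formal charges stand on adjacent atoms and cancel, so the molecule as a whole is neutral.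

The two bonds that change share C9: the atom attached to it is N4 on the left and C7 on the right. A triple bond joins N4 and C7 on both sides of the arrow. The ring that carries C9, the bond between the rings and the second ring with its cyano group are drawn alike on both sides, and one molecule stands on each side, with the same atoms.

In the product `[N:4]#[C:7][c:9]1ccc(-c2cccc(C#N)c2)cc1`, the new C9-C7 bond ties C7 to the ring, C7 bears N4 through the triple bond, N4 is now the terminal atom, and both atoms are free of formal charge. The molecule on the right carries two cyano groups, one on each ring.

Both barriers count from the reactant at its lowest located minimum, at B3LYP-D3(BJ)/def2-SVP, with geometries and harmonic frequencies of that level, as an ideal gas at 298.15 K and 1 atm; in this class one molecule passes through the saddle point. A Gibbs free energy of activation adds to the electronic barrier the changes in zero-point energy, thermal enthalpy and, times minus the temperature, entropy. The barrier goes from 42.1 kcal/mol in electronic energy to 40.7 kcal/mol in free energy: by -1.4 kcal/mol. 192 reactions of the class are counted: their median correction is -1.5 kcal/mol, and four of five run from -1.9 kcal/mol to -1.3 kcal/mol; here it lies inside that range. Taking 1.5 kcal/mol off the electronic barrier of each of these reactions gave the one in free energy to within 0.4 kcal/mol in at least four cases in five: the margin to keep. For this reaction the median correction gives 40.6 kcal/mol, the computed barrier 40.7 kcal/mol: a gap of 0.1 kcal/mol, inside the margin.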